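In `[CH3:7][OH:1].COC[C:5](C)=[O:3]>>[CH2:7]=[O:1].COC[C@H:5](C)[OH:3]` the bonds to make are H7-C5 and H1-O3, and the bonds to break are H7-C7 and O1-H1. As drawn, from left to right, this step is an uncatalysed transfer of two hydrogens from an alcohol to a carbonyl group.

The alcohol is methanol, `[CH3:7][OH:1]`. Its carbon C7 carries three hydrogens, H7 among them, and the oxygen O1, and O1 carries H1. So the two hydrogens that move start on neighbouring atoms, one on carbon and one on oxygen. The other two hydrogens on C7 stay where they are.

The partner is methoxyacetone, `COC[C:5](C)=[O:3]`, a ketone that also holds an ether oxygen. Its carbonyl carbon C5 is joined to O3 by a double bond and carries two carbon groups: a methyl group on one side, and on the other a methylene joined to the ether oxygen, which bears a second methyl group. As drawn, C5 and O3 carry no hydrogen. No bond within the two carbon groups changes in this step, and the ether oxygen keeps both of its bonds.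

H7 passes from C7 to C5, and H1 passes from O1 to O3. The C7-O1 bond rises to a double bond, and the C5-O3 bond drops to a single bond.

Methanol becomes formaldehyde, `[CH2:7]=[O:1]`, with C7 now bearing two hydrogens and a double bond to O1. The ketone becomes a secondary alcohol, `COC[C@H:5](C)[OH:3]`, in which C5 now bears the former H7, the hydroxyl oxygen O3, the methyl group and the methoxymethyl group. These are four different groups, and C5 is drawn as a stereocentre of one configuration.

Gas phase, electronic energies, barriers from the separated molecules; the geometries come from B3LYP-D3(BJ)/def2-SVP. The barrier of this step: 22.2 kcal/mol at B3LYP-D3(BJ)/def2-SVP; 27.6 kcal/mol at B3LYP-D3(BJ)/def2-TZVP; the move, +5.4 kcal/mol. In its class, 92 steps computed alike, the same change comes to +5.5 kcal/mol in the median and to between +4.6 kcal/mol and +6.2 kcal/mol in eight of ten: this step lies inside that span. A next step of this class computed alike: its barrier at B3LYP-D3(BJ)/def2-SVP plus the class's median, give or take 0.9 kcal/mol, is what to expect at B3LYP-D3(BJ)/def2-TZVP: it held in eight of ten or more of these steps. On this step itself 22.2 kcal/mol with the median added gives 27.7 kcal/mol, 0.1 kcal/mol from the 27.6 kcal/mol at B3LYP-D3(BJ)/def2-TZVP: within that allowance; with nothing added the two barriers lie 5.4 kcal/mol apart; this step is itself among the 92 steps counted.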